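The bonds to make in `Fc1ccc([N:5]=[N+:1]=[N-:8])cc1.FC(F)(F)C[C:9]#[CH:2]>>Fc1ccc(-[n:5]2[n:1][n:8][c:9](CC(F)(F)F)[cH:2]2)cc1` are N5-C2 and N8-C9, and none has to break. The aryl azide `[N-]=[N+]=Nc1ccc(F)cc1` stays the same in both reactions, and only its partner changes. One alkyne is `[CH:2]#[C:9]CC(F)(F)F`, the other `[CH:2]#[C:9]COC(F)(F)F`. In the trifluoromethyl member, the methylene on C9 carries that group directly. In the trifluoromethoxy member, an oxygen stands between that methylene and the fluorinated carbon. C9 gains a bond, the methylene stands next to C9, and the change lies further off, beyond that methylene.

Anyone planning this coupling has three things to ask. How high is the barrier with each group? How do N5-C2 and N8-C9 compare at the transition state? Where does the step end?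

Unless something else is named, barriers are counted from the separated molecules and given in electronic energy, in the gas phase, at ωB97M-V/def2-TZVP//B3LYP-D3(BJ)/def2-SVP. Turning to the barrier, from the trifluoromethoxy member to the trifluoromethyl member the barrier in electronic energy above the separated molecules at ωB97M-V/def2-TZVP//B3LYP-D3(BJ)/def2-SVP in the gas phase goes up by 1.4 kcal/mol, from 17.7 kcal/mol to 19.1 kcal/mol.

Next come the two transition states, and for reading them, bond orders are Wiberg bond orders in the IAO basis and charges are IAO charges, at B3LYP-D3(BJ)/def2-SVP. N8-C9 ends on the carbon that holds the methylene, and N5-C2 ends on the terminal carbon, C2. Does either bond stand apart from its partner bond in the trifluoromethyl member? N8-C9 and N5-C2 are about equally far along at the transition state of the trifluoromethyl member. Moving to the other alkyne, at the transition state of the trifluoromethoxy member, N5-C2 and N8-C9 are about equally far along. As for the position along the path, the transition state is early in both members. Setting the two structures side by side, the two members are about the same in the mean share of their change in bond order that the two forming bonds have made, the charge on N5, the charge on N8, the charge on C2, the charge on C9 and the synchronicity, all at the transition state.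

And where does the step end? The reaction energy in electronic energy between the separate, relaxed molecules of the two sides at ωB97M-V/def2-TZVP//B3LYP-D3(BJ)/def2-SVP in the gas phase for the trifluoromethoxy member, -74.4 kcal/mol, and that for the trifluoromethyl member, -74.0 kcal/mol, are about the same.

The same pair of transition states can also be read at the level used for the geometries, where the barrier in electronic energy above the separated molecules at B3LYP-D3(BJ)/def2-SVP in the gas phase for the trifluoromethyl member, 13.6 kcal/mol, is higher than that for the trifluoromethoxy member, 12.1 kcal/mol.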